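Let us walk this one from the start, you and I. At the reactant end of the path you have two separate molecules and every bond is still as drawn. One is `Br[C:9]#[N+:1][O-:3]`: a bromine on C9, a triple bond from C9 to N1, and N1 carries a formal positive charge next to the formal negative charge on O3. The other is `C=CC(=O)OC[CH:7]=[CH2:4]`, an ester with two alkene ends. Which alkene reacts? Read the labels: it is the allyl one, C7 and C4, on the alcohol side of the ester. The alkene next to the carbonyl group carries no label and appears unchanged in the product, `C=CC(=O)OC[C@H:7]1[O:3][N:1]=[C:9](Br)[CH2:4]1`.

What has to happen to get there? C9-C4 forms and O3-C7 forms. That ties the three atoms C9, N1 and O3 to the two alkene carbons, so the reacting atoms form a ring of five atoms at the transition state. In the drawn structures C9-N1 drops to a double bond and C4-C7 drops to a single bond.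

Now the open questions. Where on the path does the transition state lie? How high is it? How far have the two new bonds come at that place? And do the bonds change in one go or in separate episodes?

Two conventions, and then you can read everything that comes. For the bonds, bond orders are Wiberg bond orders in the IAO basis and charges are IAO charges. For the energies, unless something else is named, an energy here is an electronic energy at B3LYP-D3(BJ)/def2-SVP in the gas phase, and a barrier is counted from the complex of the two partners.

Begin with the overall shape: along the path the bonds change in one stage. Then the location: judged by how far the bond changes have come, the transition state is early.

Look at the top of the climb itself, and keep your eyes on the two gaps that are closing, carbon to carbon and oxygen to carbon. 29% into the stretch of the path in which the bonds change, the electronic energy at B3LYP-D3(BJ)/def2-SVP in the gas phase stands at 11.7 kcal/mol above the complex of the two partners; C9-C4 is 2.22 Å long (bond order 0.28), O3-C7 is 2.42 Å long (0.19).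

How high is that as a barrier? For the geometry's own method the result is a barrier of 11.7 kcal/mol in electronic energy above the complex of the two partners at B3LYP-D3(BJ)/def2-SVP in the gas phase. Single-point energies on the same structures yield a barrier of 15.2 kcal/mol in electronic energy above the complex of the two partners at ωB97M-V/def2-TZVP//B3LYP-D3(BJ)/def2-SVP in the gas phase.

When does each new bond reach its midpoint? On the carbon side, C9-C4 is half changed at 44% of the stretch of the path in which the bonds change. On the oxygen side, O3-C7 is half changed at 55% of that stretch.

Move on past the top, toward the product end. What is there to look at? The same two distances again, with their bond orders, and the sign of the energy against the complex you started from. 74% into the stretch of the path in which the bonds change, the electronic energy at B3LYP-D3(BJ)/def2-SVP in the gas phase stands at 13.8 kcal/mol below the complex of the two partners; C9-C4 is 1.65 Å long (bond order 0.89), O3-C7 is 1.99 Å long (0.64).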